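`C[C:6](=[O:2])[C:4](C1CCC1)=[C:8]=[O:9].C[C:5]#[CH:1]`

Question: what does a cyclobutyl group in place of a methoxymethyl group on C4 do to the step that closes the ring, to its barrier and to its transition state?

In both reactions the partner is the same alkyne, `C#CC`, and the other molecule carries the same acetyl group and the same ketene unit on C4. Drawn for the cyclobutyl member, the reaction is `C[C:6](=[O:2])[C:4](C1CCC1)=[C:8]=[O:9].C[C:5]#[CH:1]>>C[c:6]1[o:2][c:5](C)[cH:1][c:8](=[O:9])[c:4]1C1CCC1`. The methoxymethyl member starts from `COC[C:4](=[C:8]=[O:9])[C:6](C)=[O:2]` and the same alkyne. In both, two new bonds form, O2-C5 and C8-C1, and these two bonds close the ring. The alkyne end C1, which carries the hydrogen, bonds to C8 of the ketene unit. The other alkyne carbon, C5, which carries the methyl group, bonds to O2 of the acetyl group.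

The one difference is the group on C4. This atom gains no new neighbour and loses none, and it stands directly next to C8, one end of the new bond C8-C1, and next to C6, which carries O2. How high is the barrier in each member, what happens at the two new bonds, and where does each step end?

Energies are given in electronic energy at ωB97M-V/def2-TZVP//B3LYP-D3(BJ)/def2-SVP in the gas phase, unless something else is named, and a barrier is counted from the separated molecules. In the calculation, going from the methoxymethyl member to the cyclobutyl member raises the barrier in electronic energy above the separated molecules at ωB97M-V/def2-TZVP//B3LYP-D3(BJ)/def2-SVP in the gas phase by 1.8 kcal/mol, from 20.3 kcal/mol to 22.1 kcal/mol.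

Now the two transition states. Here, by bond order is meant the Wiberg bond order in the IAO basis, by charge the IAO charge, at B3LYP-D3(BJ)/def2-SVP. The new bond beside the changed group is C8-C1, and the other new bond is O2-C5. Which of the two has come further in each member? At the transition state of the cyclobutyl member, C8-C1 is further along than O2-C5. Turning to the methoxymethyl member, C8-C1 is further along than O2-C5 at the transition state of the methoxymethyl member. And where on the path do the two structures stand? The transition state is early in both members. How do the two members compare in progress, in charge and in evenness? The two members are about the same in the mean share of their change in bond order that the two forming bonds have made, the charge on O2, the charge on C8, the charge on C5, the charge on C1 and the synchronicity, all at the transition state.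

Where does each step end? The cyclobutyl member gives `Cc1cc(=O)c(C2CCC2)c(C)o1`, and the methoxymethyl member gives `COCc1c(C)oc(C)cc1=O`. For these two products, the reaction energy in electronic energy between the separate, relaxed molecules of the two sides at ωB97M-V/def2-TZVP//B3LYP-D3(BJ)/def2-SVP in the gas phase for the methoxymethyl member, -59.2 kcal/mol, and that for the cyclobutyl member, -58.4 kcal/mol, are about the same.

The calculation closes with the two barriers once more: the barrier in electronic energy above the separated molecules at B3LYP-D3(BJ)/def2-SVP in the gas phase for the cyclobutyl member, 15.8 kcal/mol, is higher than that for the methoxymethyl member, 13.4 kcal/mol.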